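This is what stands on the board in front of us: `C/[C:2](O)=[C:3](/C)[NH:5][CH:1]=O>>[H]/[N:5]=[C:3](/C)[C:2](C)(O)[CH:1]=O`. The forecaster thought of a shift of the formyl carbon across a framework of three atoms before anything else.

Let us read the drawing together, slowly. C1 is the formyl carbon and sits on N5. N5 is joined to C3, and C3 carries a methyl group and a double bond to C2. C2 carries a methyl group and a hydroxyl group. On the right of the arrow, C2 bears the formyl group as well, and nitrogen keeps its hydrogen. C2-C1 forms and N5-C1 breaks, while N5-C3 rises to a double bond and C2-C3 drops to a single bond.

Now we follow the forecaster, who had only this drawing. The forecaster pictured the shift going through a ring of the four atoms N5, C3, C2 and C1 with C1 partly bonded to both ends at once. It reasoned that such a shift would have no allowed pericyclic path. The forecaster thought that nothing in the reactant would assist much. It argued that the conjugation of the nitrogen lone pair with the formyl group would be given up as N5-C1 lengthens. It reasoned that the new carbon-carbon bond and the imine would offset that loss only weakly. The forecaster inferred a figure for the barrier from all this.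

On the geometry, the forecaster reasoned that C1 should sit roughly midway between N5 and C2 and somewhat closer to N5, since that bond would be stretched and the other newly made. It expected a definite length for each of the two partial bonds. The forecaster argued that bond making and bond breaking would be synchronous and both partial, and that the transition state should lie centrally along the path.

With those thoughts on the board, we turn to the calculation and begin with the geometry. The calculation locates a transition state with a single imaginary frequency of 507i cm-1. What does that motion look like? N5-C1 makes up 75% of the stretching of the two forming and breaking bonds in the imaginary mode, and C2-C1 makes up 25% of the stretching of the two forming and breaking bonds in the imaginary mode.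

We take the bond that forms and then the bond that breaks. For the new bond we have C2-C1 measuring 1.53 Å at the product end of the path and C2-C1 measuring 2.16 Å at the transition state. The forecast of 2.10 Å for C2-C1 is 0.06 Å shorter than the calculated value and counts as a hit. On the nitrogen side the pair is N5-C1 measuring 1.37 Å at the reactant end of the path and N5-C1 measuring 2.02 Å at the transition state. The forecast of 1.90 Å for N5-C1 is 0.12 Å shorter than the calculated value and counts as a hit.

Lengths give us one view of the saddle, and electrons give us another. Charges are IAO charges and bond orders are Wiberg bond orders in the IAO basis, at B3LYP-D3(BJ)/def2-SVP. In the two bonds that carry the shift we find a bond order of 0.28 for C2-C1 at the transition state beside a bond order of 0.37 for N5-C1. The two bonds of the framework show a bond order of 1.21 for N5-C3 and a bond order of 1.21 for C2-C3. Where do the charges go? Nitrogen carries -0.31 e on N5 at the reactant end of the path and then -0.52 e on N5 at the transition state. The migrating carbon carries 0.30 e on C1 at the reactant end of the path and then 0.25 e on C1 at the transition state.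

How far has each bond come? C2-C1 has made 29% of its change in bond order, and N5-C1 has made 70% of its change in bond order. On average the two forming and breaking bonds stand at 49% of their change in bond order, with a synchronicity of 0.58 at the transition state. The blind forecast that bond making and bond breaking would be synchronous does not hold: the breaking runs ahead. As for the look of the transition state, the blind forecast that the transition state would be central holds: this is a central transition state. The path has a single stage. Along the path N5-C1 changes before C2-C1.

That leaves the energies, which we have kept for the end of the board. Barriers are counted from the minimum at the reactant end of the path; unless something else is named they are given in electronic energy, in the gas phase, at ωB97M-V/def2-TZVP//B3LYP-D3(BJ)/def2-SVP. The overall balance of the step comes to a reaction energy of 9.2 kcal/mol in electronic energy between the minima at the two ends of the path at ωB97M-V/def2-TZVP//B3LYP-D3(BJ)/def2-SVP in the gas phase. The climb itself comes out as a barrier of 67.8 kcal/mol in electronic energy above the minimum at the reactant end of the path at ωB97M-V/def2-TZVP//B3LYP-D3(BJ)/def2-SVP in the gas phase. The blind forecast of 38.0 kcal/mol for the barrier in electronic energy above the minimum at the reactant end of the path at ωB97M-V/def2-TZVP//B3LYP-D3(BJ)/def2-SVP in the gas phase lies 29.8 kcal/mol under the calculated value.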